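`Br[c:1]1[n:11][n:7][cH:6][n:3][n:8]1.CO[C:4]#[CH:10]>>CO[C:4]1=[CH:10][C@:1]2(Br)[N:11]=[N:7][C@H:6]1[N:3]=[N:8]2`

`Brc1ccc(-[c:1]2[n:11][n:7][cH:6][n:3][n:8]2)cc1.CO[C:4]#[CH:10]>>CO[C:4]1=[CH:10][C@:1]2(c3ccc(Br)cc3)[N:11]=[N:7][C@H:6]1[N:3]=[N:8]2`

As drawn, from left to right, either reaction is a Diels-Alder reaction of an azine with an alkyne.

One thing separates the two drawings: the group on C1. In the bromo member that group is a bromine atom bonded straight to the ring carbon. In the 4-bromophenyl member it is a benzene ring joined to C1 through one of its carbons, with the bromine on the carbon opposite that link. Either way, the group stands on an atom that gains a bond.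

The rest of the drawing is shared. The azine is a six-membered ring of two carbons and four nitrogens, running C1, N11, N7, C6, N3, N8, and C6 carries a hydrogen. The alkyne is methoxyacetylene, with the methoxy group on C4 and a hydrogen on C10.

In both reactions two bonds form, C1-C10 and C6-C4, so the alkyne bridges the opposite ring carbons C1 and C6. No bond is drawn as breaking outright. The triple bond C10-C4 becomes a double bond. C1-N8, C1-N11, N3-C6 and N7-C6 each drop to a single bond, while N8-N3 and N11-N7 each rise to a double bond.

Each product is a bridged bicycle with C1 and C6 as bridgeheads, linked by three bridges: C10-C4, N11-N7 and N8-N3. All four nitrogens stay in the drawn product, and the group from the azine stays on bridgehead C1.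

A gap is called only where it is larger than 1.0 kcal/mol; both levels use one set of geometries, optimised at B3LYP-D3(BJ)/def2-SVP; every barrier below is an electronic energy in the gas phase; either member's barrier starts from the separated molecules.

The bromo member's barrier stands at 12.3 kcal/mol and the 4-bromophenyl member's at 14.1 kcal/mol at B3LYP-D3(BJ)/def2-SVP; between the two lies a gap of 1.8 kcal/mol, the bromo member being the lower.

For the bromo member the barrier at B3LYP-D3(BJ)/def2-TZVP is 15.1 kcal/mol, for the 4-bromophenyl member it is 16.7 kcal/mol: the two lie 1.6 kcal/mol apart, and the bromo member has the lower barrier.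

Set against B3LYP-D3(BJ)/def2-SVP, B3LYP-D3(BJ)/def2-TZVP moves the bromo member's barrier by +2.8 kcal/mol and the 4-bromophenyl member's by +2.6 kcal/mol; the gap, the 4-bromophenyl member's barrier less the bromo member's, goes from +1.8 kcal/mol to +1.6 kcal/mol: a move of 0.2 kcal/mol.

With 100 pairs of 84 reactions of this class counted, the median size of a barrier's move is 2.8 kcal/mol, that of a gap's move 0.3 kcal/mol; 0.8 kcal/mol or less is the move of eight gaps in ten; of the 46 pairs with a called gap at B3LYP-D3(BJ)/def2-SVP the order is the same at B3LYP-D3(BJ)/def2-TZVP for 37, the other way round for none and too close to call for 9; this pair is one of those counted.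

Turning to a further pair of the class, carry the gap over from B3LYP-D3(BJ)/def2-SVP to B3LYP-D3(BJ)/def2-TZVP unchanged and allow 0.8 kcal/mol, which covers eight cases of ten; a single barrier is another matter: its median move, 2.8 kcal/mol, is at least twice the gap's, 0.3 kcal/mol; none of these numbers says how accurate either level is.

The gap of this pair moves by 0.2 kcal/mol, which lies within the 0.8 kcal/mol that covers eight cases of ten; the order of the two holds, with the bromo member the lower at B3LYP-D3(BJ)/def2-SVP as at B3LYP-D3(BJ)/def2-TZVP.

How often such an estimate holds was counted on some computed cases of the class; for further cases it may hold less often.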